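`[CH2:9]=[C:4](c1c(cc(-n2c(=O)[nH]c(cn2)=O)cc1Cl)Cl)C1CCCC1.C[CH:7]C`

The bonds to name are C9-C7 and C9-C4, in `[CH2:9]=[C:4](c1c(cc(-n2c(=O)[nH]c(cn2)=O)cc1Cl)Cl)C1CCCC1.C[CH:7]C>>C1CC([C:4](c2c(cc(cc2Cl)-n2ncc([nH]c2=O)=O)Cl)[CH2:9][CH:7](C)C)CC1`. C9-C7 forms, a new bond between two carbon atoms, and no bond breaks. C9-C4 becomes single. As drawn, the step is an addition of a carbon radical to the methylene carbon of a vinyl arene.

Which groups sit on the reacting atoms? C9 is the methylene end and carries two hydrogens. C4 carries the cyclopentyl group and the arene. Both ring carbons next to the one bonded to C4 carry chlorine. The arene also bears, through a ring nitrogen, a six-membered ring with three nitrogen atoms and two carbonyl groups. C7 is the central carbon of the isopropyl radical, with two methyl groups and one hydrogen. In the product C4 is the radical centre, C9 is bonded to both C4 and C7, and C7 keeps its two methyl groups.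

How far apart are C9 and C7 in the transition state, and what length does C9-C4 have there? The calculation gives a C9-C7 distance of 2.26 Å at the transition state and a C9-C4 distance of 1.36 Å at the transition state. What do the two sides of the step show for these atoms? The optimised structures have a C9-C4 length of 1.33 Å in the path's first minimum, a C9-C4 distance of 1.50 Å in the path's last minimum and a C9-C7 distance of 1.55 Å at the product end of the path.

How high is the barrier, and where does the step finish? For the energies, numbers mean gas-phase electronic energy, counted from the isolated molecules. Behind both energies and geometries stands OrbMol v2, a neural network potential. In the calculation, this addition has a barrier that comes to 2.4 kcal/mol. The step closes on a reaction energy that comes to -28.6 kcal/mol between the separated, relaxed molecules of the two sides. The path was traced from a single initial conformer. The potential was fitted to ωB97M-V/def2-TZVPD. To match DFT on like steps, the energy of the separated reactants was raised by four tenths of a kcal/mol.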